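Which bonds have to be made and broken in `COC(=O)[C:5]([C:2](C(C)=O)=[CH2:1])=[N+:8]=[N-:9]>>COC(=O)[C:5]1=[C:2](C(C)=O)[CH2:1][N:9]=[N:8]1`? C1-N9 is the new bond, and it closes the ring. No bond is drawn as broken. C1-C2 and C5-N8 drop to single bonds, and C2-C5 rises to a double bond. N8-N9 is drawn as a double bond on both sides.

Where do the two ends of the new bond sit in the open reactant? C1 is the methylene end of the alkene, and C2, the other alkene carbon, carries the acetyl group. C2 is joined by a single bond to C5, which carries the methyl ester group and the diazo group. In that diazo group N8 stands on C5 and N9 is the terminal atom. Read along the chain, the atoms run C1, C2, C5, N8, N9, so the two ends of the chain are the two atoms of the new bond.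

What does the ring look like once it is closed? The product is a five-membered ring with two nitrogen atoms side by side, a methylene carbon and two doubly bonded carbons. C1 now stands between C2 and N9, and N8 stands on C5. The acetyl group stays on C2 and the ester group stays on C5, so C2-C5 joins the two carbons that carry the carbonyl groups.

What becomes of the formal charges and the hydrogens? The reactant is drawn with a positive charge on N8 and a negative charge on N9, and the product is drawn with no formal charge at all. C1 keeps its two hydrogens, and no hydrogen moves anywhere in the step. Reactant and product are isomers, so nothing enters or leaves.

How high is the saddle point between the open chain and the ring? Each number in a solvent rests on single points at the gas-phase geometries, in electronic energy at B3LYP-D3(BJ)/def2-SVP, and is set against the gas phase; the barrier is counted from the minimum at the reactant end of the path; up to 0.5 kcal/mol counts as about the same. The calculation gives the closing of C1-N9 a barrier of 29.0 kcal/mol in the gas phase.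

The conductor-like model lowers the barrier by 0.7 kcal/mol in acetonitrile and lowers it by 0.4 kcal/mol in toluene: the second counts as about the same as in the gas phase. SMD lowers the barrier by 1.8 kcal/mol in acetonitrile and lowers it by 1.1 kcal/mol in toluene. For acetonitrile SMD leaves the barrier 1.1 kcal/mol below the conductor-like model's, the larger of the two gaps between the models.

The charges are IAO charges. The labelled atoms are C1, the methylene carbon; C2, the carbon bearing the acetyl group; C5, the carbon bearing the ester group; and N8 and N9, the inner and terminal nitrogens of the diazo group, and at them C1-N9 forms, C1-C2 and C5-N8 drop to single bonds, C2-C5 rises to a double bond and N8-N9, drawn double on both sides, changes in its computed bond order. At the transition state the labelled atoms bear 0.22 e less charge, signs aside, than at the reactant end of the path. In every 100 steps computed alike whose labelled atoms bear over 0.10 e less charge, signs aside, at the transition state, acetonitrile in the conductor-like model lowers the barrier in 31, raises it in 34 and leaves it about the same in 35: this step belongs to the 31 with the lower barrier; in SMD acetonitrile lowers this step's barrier.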